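I begin with the drawing: `c12c(c(cc(c2OC)/[CH:3]=[CH:2]/C(=O)O)OC)occ1.[CH:7]1C[CH:8]=[CH:9][CH:1]=1.C1CCCC(NC(Nc2cc(C(F)(F)F)cc(C(F)(F)F)c2)=S)C1>>[C@H:2]1(C(O)=O)[C@@H:3]([C@@H:8]2C[C@H:7]1[CH:1]=[CH:9]2)c1c(c2ccoc2c(OC)c1)OC.c1(C(F)(F)F)cc(C(F)(F)F)cc(NC(NC2CCCCC2)=S)c1`. I read it piece by piece. The substrate has the double bond C3-C2. C3 bears the dimethoxybenzofuran ring and C2 bears the carboxylic acid. The cyclopentadiene has the double bonds C8-C9 and C1-C7, and a methylene joins C8 to C7. The aryl cyclohexyl thiourea stands unchanged on both sides. Two bonds must form: C3-C8 and C2-C7. C3-C2, C8-C9 and C1-C7 drop to single bonds, and C9-C1 becomes a double bond. The drawing shows a Diels-Alder reaction of an unsaturated carbonyl compound with a thiourea beside it.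

Now the forecast. The forecaster was given the drawings, the bonds that change, the method and the questions, and no number. The forecaster reasoned that the thiourea would hold the acid through its two nitrogen-hydrogen donors. That contact should draw electron density from the carbonyl and make the alkene a somewhat better acceptor. The forecaster judged the alkene to be not very reactive all the same. The forecaster expected its conjugation with the electron-rich ring to be partly lost at the transition state. The forecaster thought this would raise the barrier above that of a simple acrylic acid, while the thiourea would give part of it back. The forecaster pictured the partners stabilised by their contact in the gas phase, with some of that contact kept at the transition state. The forecaster concluded on a single figure for the barrier.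

The lengths came from a second line of thought. The forecaster reasoned that the acid would polarise the alkene and make C3 the electrophilic terminus. The thiourea should enhance this. That should favour stronger bonding at C3-C8. The aryl group should oppose it somewhat through its donation into C3. The forecaster expected a length for each new bond, with C2-C7 the longer one.

I turn to the calculation. The scale is gas-phase electronic energy, from the path's first minimum; at the start of the path the molecules lie together as a single complex. The geometries and energies come from OrbMol v2, a neural network potential. The potential was fitted to ωB97M-V with def2-TZVPD. Energies and geometries both include a correction from a small network trained on related steps at the potential's target DFT level.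

I take the height of the step. The calculation returns an 18.3 kcal/mol barrier. The blind guess of 21.0 kcal/mol for the barrier proved 2.7 kcal/mol too high. Next I check the balance of the step. It comes to a -19.7 kcal/mol reaction energy between the path's two minima, where the products lie together as one complex. The barrier starts from a single arrangement and conformer of the partners, and a lower one may exist.

Now the bonds that change. The Wiberg bond orders stem from GFN2-xTB. The double bond of the substrate has a C3-C2 bond order of 1.37 at the saddle point. On the diene side I find a C8-C9 bond order of 1.41, a C9-C1 bond order of 1.41 and a C1-C7 bond order of 1.49. The two new bonds show a C3-C8 bond order of 0.39 and a C2-C7 bond order of 0.25.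

I fix the finished bonds as a reference. The product has C3-C8 at 1.57 Å in the path's last minimum and C2-C7 at 1.57 Å at the product end of the path.

Back at the saddle point, I commit to one bond at a time. The computed structure shows a C3-C8 distance of 2.07 Å in the transition structure. The guess of 2.14 Å for C3-C8 lay 0.07 Å too long. The other new bond stands as C2-C7 at 2.32 Å in the transition structure. The forecast of 2.36 Å for C2-C7 lay 0.04 Å too long. The drawing leaves out a hydrogen bond from a hydrogen on nitrogen of the aryl cyclohexyl thiourea to a carbonyl oxygen, present at all three points. The drawing leaves out a hydrogen bond from another hydrogen on nitrogen of the aryl cyclohexyl thiourea to a carbonyl oxygen, present at all three points. The carbonyl group on the alkene lies under the diene (endo), and the other approach is not told here.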